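A: The forecaster could see the drawn structures and the bonds that change, and it saw none of the calculation's numbers.

B: Give me the step as drawn.

A: `C(c1ccccc1)n1cnc2c1n[c:3](nc2C(OCC)=C)[Cl:1].c1ccn[n-:7]1>>c1ccc(Cn2cnc3c(C(=C)OCC)n[c:3](nc23)-[n:7]2nccc2)cc1.[Cl-:1]`

B: What changes there?

A: C3-N7 forms and C3-Cl1 breaks. The change drawn is an attack of an anion at an aromatic carbon that bears a halogen.

B: What did the forecaster make of C3?

A: The forecaster reasoned that the two ring nitrogens flanking C3 and the fused imidazole ring could carry the incoming charge, so C3 should be strongly electrophilic. It judged the ethoxyvinyl group a mild donor that should lower this reactivity only slightly.

B: And the nucleophile?

A: The forecaster thought the pyrazolide would be less aggressive than a localized anion because its charge would be spread over two nitrogens.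

B: What did it assume about the two partners before the attack?

A: It assumed they would be fairly well bound, which would add to the climb.

B: And the shape at the top?

A: The forecaster judged chloride a good leaving group and the azole anion weakly basic, so it expected one concerted step or only a very shallow addition intermediate. It expected the transition state to have the new bond largely formed and the old bond only moderately stretched. It pictured a fairly tight, nearly tetrahedral carbon.

B: Then to the calculation. What stands behind it?

A: The origin of both energies and geometries is the neural network potential OrbMol v2. Barriers start from the complex of the two partners, in gas-phase electronic energy, save where noted.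

B: How high is the climb?

A: The climb comes out as a 21.2 kcal/mol barrier. The blind guess of 13.0 kcal/mol for the barrier turned out 8.2 kcal/mol too low. The path started from a single starting conformer.

B: And the energy of the whole step?

A: The calculation returns a -18.9 kcal/mol reaction energy from the first minimum to the last, where the products remain together as one complex.

B: Now the two changing bonds. What do the terms mean?

A: Bond orders (Wiberg) and charges were computed with GFN2-xTB.

B: Take the new bond at the transition state.

A: The computed structure shows C3-N7 measuring 2.00 Å at the transition state. The forecast of 1.90 Å for C3-N7 came out 0.10 Å too short.

B: How much of a bond is that?

A: The saddle point carries a C3-N7 bond order of 0.38.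

B: And in the product?

A: The product has C3-N7 of length 1.40 Å at the product end of the path.

B: Now the bond to chlorine.

A: The reactant has a C3-Cl1 length of 1.75 Å at the start of the path.

B: And at the transition state?

A: The saddle point has a C3-Cl1 bond order of 0.91 at the saddle point, with C3-Cl1 of length 1.78 Å at the saddle. The forecast of 2.10 Å for C3-Cl1 ended up 0.32 Å too long. The potential was trained to match ωB97M-V in def2-TZVPD. To match DFT on steps of this kind, the energy of the saddle point was lowered by three tenths of a kcal/mol.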